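What does the barrier come to when this azide meets this alkyne, and what margin do I keep for a further reaction of the same class?

Start with the groups on the reacting atoms, as drawn: `N#CC[N:4]=[N+:9]=[N-:5].Fc1ccc([C:6]#[CH:7])cc1>>N#CC[n:4]1[n:9][n:5][cH:7][c:6]1-c1ccc(F)cc1`.

As drawn, from left to right, this step is a 1,3-dipolar cycloaddition of an azide to an alkyne.

On the left stands the azide, a chain of three nitrogen atoms, N4, N9 and N5. N4 is the end that bears a substituent: a methylene group, which in turn carries a cyano group. N9 in the middle has a formal plus charge, N5 at the free end has a formal minus charge, and the chain is drawn with two double bonds, N4-N9 and N9-N5.

The second molecule is a terminal alkyne. Its triple bond joins C6 and C7. C6 carries a benzene ring with a fluorine atom para to the alkyne, and C7 carries one hydrogen atom.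

The reacting atoms are the two ends of the azide chain and the two alkyne carbons. Two bonds form: N4-C6 and N5-C7. The new bond N4-C6 links the substituted nitrogen to the carbon with the benzene ring, and the new bond N5-C7 links the free end of the chain to the carbon with the hydrogen atom. N4-N9 drops to a single bond. C6-C7, a triple bond in the alkyne, is a double bond in the new ring. The methylene group, the cyano group, the benzene ring and its fluorine atom keep all their bonds as drawn.

What is new in the product is a triazole ring of five atoms: N4, N9, N5, C7 and C6. N9 and N5 bear no substituent, and the formal charges are gone. N4 now bears the methylene group, the neighbouring C6 bears the benzene ring, and C7 bears its hydrogen atom.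

Counted from the separated molecules; in this class two molecules meet at the saddle point; all at B3LYP-D3(BJ)/def2-SVP, geometries and harmonic frequencies too, as ideal gases at 298.15 K and 1 atm each. A Gibbs free energy of activation adds to the electronic barrier the changes in zero-point energy, thermal enthalpy and, times minus the temperature, entropy. 11.8 kcal/mol in electronic energy, 23.8 kcal/mol in free energy: a correction of +12.0 kcal/mol. The entropy term alone comes to +11.7 kcal/mol: at the saddle point two molecules move as one unit, and free motion has turned into vibration. Over 132 counted reactions of the class: a median of +12.4 kcal/mol, +11.5 kcal/mol to +14.1 kcal/mol for four in five; here it lies inside that range. A margin of 1.7 kcal/mol around the electronic barrier plus 12.4 kcal/mol took in at least four in five of these reactions: keep it for a further reaction. This reaction's own sum, 24.2 kcal/mol, misses the computed 23.8 kcal/mol by 0.4 kcal/mol: inside the margin.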